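Start with the drawing: `Fc1cccc([N:7]=[N+:8]=[N-:5])c1.C/[CH:3]=[CH:1]\[N+](=O)[O-]>>C[C@@H:3]1[N:7](c2cccc(F)c2)[N:8]=[N:5][C@@H:1]1[N+](=O)[O-]`. On the alkene, C1 carries the nitro group and C3 carries the methyl group, and each of these two carbons also has one hydrogen. On the azide, N7 carries the fluorophenyl group, N8 is the middle nitrogen and N5 is the end nitrogen. Two new bonds are drawn, N7-C3 and N5-C1, and C3-C1 and N7-N8 each drop to a single bond. The product is a five-membered ring of three nitrogens and two carbons. In that ring the nitrogen with the fluorophenyl group stands next to the carbon with the methyl group, and the end nitrogen of the azide stands next to the carbon with the nitro group.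

As drawn, from left to right, this step is a 1,3-dipolar cycloaddition of an azide to an alkene.

Anyone planning this step has two plain questions. How high is the barrier, and how much does that number change when only the level of theory changes and the atoms stay where they are? The saddle point and the minima on both sides were optimised once, at B3LYP-D3(BJ)/def2-SVP, and every other level here is a single point on those structures.

For the numbers that come next, energies are given in electronic energy at B3LYP-D3(BJ)/def2-SVP in the gas phase and a barrier is counted from the separated molecules, unless something else is named. The calculation starts from a barrier of 12.3 kcal/mol at B3LYP-D3(BJ)/def2-SVP in the gas phase, in electronic energy, above the separated molecules. Across the whole step, from the starting materials to the ring, it has a reaction energy of -25.0 kcal/mol at B3LYP-D3(BJ)/def2-SVP in the gas phase, in electronic energy, between the separate, relaxed molecules of the two sides.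

What does the same saddle point cost on the same basis set at another level? The next level has a barrier of 20.6 kcal/mol at B3LYP/def2-SVP//B3LYP-D3(BJ)/def2-SVP in the gas phase, in electronic energy, above the separated molecules, and alongside it a reaction energy of -17.0 kcal/mol at B3LYP/def2-SVP//B3LYP-D3(BJ)/def2-SVP in the gas phase, in electronic energy, between the separate, relaxed molecules of the two sides. Going from B3LYP-D3(BJ)/def2-SVP to B3LYP/def2-SVP//B3LYP-D3(BJ)/def2-SVP, in electronic energy in the gas phase, raises the barrier, counted from the separated molecules, by 8.3 kcal/mol. That basis set also carries a barrier of 16.1 kcal/mol at ωB97X-D/def2-SVP//B3LYP-D3(BJ)/def2-SVP in the gas phase, in electronic energy, above the separated molecules, and alongside it a reaction energy of -32.0 kcal/mol at ωB97X-D/def2-SVP//B3LYP-D3(BJ)/def2-SVP in the gas phase, in electronic energy, between the separate, relaxed molecules of the two sides. Going from B3LYP-D3(BJ)/def2-SVP to ωB97X-D/def2-SVP//B3LYP-D3(BJ)/def2-SVP, in electronic energy in the gas phase, raises the barrier, counted from the separated molecules, by 3.8 kcal/mol.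

Three levels remain, and all three use a second basis set. What do they make of the same structures? One of them gives a barrier of 14.9 kcal/mol at PBE0-D3(BJ)/def2-TZVP//B3LYP-D3(BJ)/def2-SVP in the gas phase, in electronic energy, above the separated molecules, with a reaction energy of -27.7 kcal/mol at PBE0-D3(BJ)/def2-TZVP//B3LYP-D3(BJ)/def2-SVP in the gas phase, in electronic energy, between the separate, relaxed molecules of the two sides. Going from B3LYP-D3(BJ)/def2-SVP to PBE0-D3(BJ)/def2-TZVP//B3LYP-D3(BJ)/def2-SVP, in electronic energy in the gas phase, raises the barrier, counted from the separated molecules, by 2.6 kcal/mol. Another gives a barrier of 20.1 kcal/mol at M06-2X/def2-TZVP//B3LYP-D3(BJ)/def2-SVP in the gas phase, in electronic energy, above the separated molecules, with a reaction energy of -25.0 kcal/mol at M06-2X/def2-TZVP//B3LYP-D3(BJ)/def2-SVP in the gas phase, in electronic energy, between the separate, relaxed molecules of the two sides. Going from B3LYP-D3(BJ)/def2-SVP to M06-2X/def2-TZVP//B3LYP-D3(BJ)/def2-SVP, in electronic energy in the gas phase, raises the barrier, counted from the separated molecules, by 7.8 kcal/mol. The third gives a barrier of 17.5 kcal/mol at ωB97M-V/def2-TZVP//B3LYP-D3(BJ)/def2-SVP in the gas phase, in electronic energy, above the separated molecules, with a reaction energy of -28.5 kcal/mol at ωB97M-V/def2-TZVP//B3LYP-D3(BJ)/def2-SVP in the gas phase, in electronic energy, between the separate, relaxed molecules of the two sides. Going from B3LYP-D3(BJ)/def2-SVP to ωB97M-V/def2-TZVP//B3LYP-D3(BJ)/def2-SVP, in electronic energy in the gas phase, raises the barrier, counted from the separated molecules, by 5.2 kcal/mol.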